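`[CH2:7]=[S+:1][O-:2].C/[CH:4]=[CH:6]\C(F)(F)F>>C[C@H:4]1[O:2][S:1][CH2:7][C@H:6]1C(F)(F)F`

`[CH2:7]=[S+:1][O-:2].C/[CH:4]=[CH:6]\c1cc(F)cc(F)c1>>C[C@@H:4]1[O:2][S:1][CH2:7][C@@H:6]1c1cc(F)cc(F)c1`

Read from left to right, both reactions drawn here are of one class: each is a 1,3-dipolar cycloaddition of a sulfine (a thiocarbonyl oxide) to an alkene.

The single change between the two structures is the group on C6: the trifluoromethyl member has there a carbon bearing three fluorine atoms, the 3,5-difluorophenyl member a benzene ring joined through one ring carbon and bearing fluorine at the two positions meta to that carbon. The sulfine is the same molecule in each reaction: a methylene carbon, C7, double-bonded to a positively charged sulfur, S1, which holds a negatively charged oxygen, O2. Its partner is in each case an alkene with the double bond C4-C6 and a methyl group on C4. Two bonds form: C7-C6 joins the carbon end of the sulfine to the alkene, and O2-C4 joins its oxygen end to the other alkene carbon. C7-S1 and C6-C4, double in the reactants, drop to single bonds; no atom leaves. The varied group stands directly on C6, an atom that takes on a new bond, and next to C4, the other alkene atom that does so. Each product is a saturated five-membered ring of O2, S1, C7, C6 and C4, in which S1 stands between O2 and C7 and the formal charges are gone.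

No lower barrier is named where the two lie within 1.0 kcal/mol; both members' barriers are counted from the separated molecules; no structure is optimised anew for either level: the geometries are those of B3LYP-D3(BJ)/def2-SVP; all barriers here are electronic energies in the gas phase.

The barriers at B3LYP-D3(BJ)/def2-SVP are 6.5 kcal/mol for the trifluoromethyl member and 8.4 kcal/mol for the 3,5-difluorophenyl member: the two lie 1.9 kcal/mol apart, and the trifluoromethyl member has the lower barrier.

For the trifluoromethyl member the barrier at B3LYP-D3(BJ)/def2-TZVP is 15.6 kcal/mol, for the 3,5-difluorophenyl member it is 16.5 kcal/mol: 0.9 kcal/mol apart, and so too close to call.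

The barriers move by +9.1 kcal/mol for the trifluoromethyl member and by +8.1 kcal/mol for the 3,5-difluorophenyl member between B3LYP-D3(BJ)/def2-SVP and B3LYP-D3(BJ)/def2-TZVP; with its sign, as the 3,5-difluorophenyl member's barrier less the trifluoromethyl member's, the gap reads +1.9 kcal/mol and then +0.9 kcal/mol: a move of 1.0 kcal/mol.

Taking the counted pairs of the class together, 436 pairs of 356 reactions, the sizes of the moves have these medians: 9.1 kcal/mol for a barrier, 0.9 kcal/mol for a gap; for eight of ten gaps the move is 1.5 kcal/mol or less; among the 297 pairs with a called gap at B3LYP-D3(BJ)/def2-SVP the order is the same at B3LYP-D3(BJ)/def2-TZVP for 243, the other way round for none and too close to call for 54; this pair is among those counted.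

With a further pair of the class in view, the gap at B3LYP-D3(BJ)/def2-TZVP is estimated as the gap at B3LYP-D3(BJ)/def2-SVP, plus or minus 1.5 kcal/mol in eight cases of ten; a barrier by itself moves by 9.1 kcal/mol in the median, at least twice as far as a gap (0.9 kcal/mol); how true either level is lies outside these numbers.

This pair's gap moves by 1.0 kcal/mol, within the 1.5 kcal/mol that eight of ten keep; and the order that is called at B3LYP-D3(BJ)/def2-SVP cannot be called at B3LYP-D3(BJ)/def2-TZVP.

How often such an estimate holds was counted on some computed cases of the class; for further cases it may hold less often.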